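`C[N@@+:4](c1cccc(F)c1)([CH2:3][C:2]#[CH:5])[O-:8]`

The nitrogen N4 carries four groups as drawn: a methyl group, a phenyl ring with a fluorine atom meta to the nitrogen, the oxygen O8 and the methylene carbon C3. N4 bears the formal positive charge and O8 the formal negative one. C3 is joined to C2, and C2 is triple-bonded to the terminal carbon C5, which carries one hydrogen. O8 and C5 are thus the two ends of a chain of five atoms that runs through N4, C3 and C2. The reaction as drawn is `C[N@@+:4](c1cccc(F)c1)([CH2:3][C:2]#[CH:5])[O-:8]>>C[N:4](c1cccc(F)c1)[O:8][CH:5]=[C:2]=[CH2:3]`. As drawn, from left to right, this step is a [2,3] shift of propargylamine N-oxides to O-allenyl hydroxylamines.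

Reading the two sides against each other, C5-O8 forms and C3-N4 breaks in the same step. C2-C3 rises to a double bond, and C5-C2, drawn triple on the left, is drawn double on the right. The nitrogen keeps its methyl group, its aryl ring and its oxygen, and both formal charges are gone on the right. Two questions are open. How high is the saddle point between these structures? How much does that number differ from level to level?

The saddle point and the minima on both sides were optimised at B3LYP-D3(BJ)/def2-SVP, and every other level here is a single point on those geometries. The setting, unless another is named: electronic energy, B3LYP-D3(BJ)/def2-SVP, the gas phase, with a barrier measured from the reactant at its lowest located minimum. Three other levels stand beside the geometry's own. The first shares its functional with the geometry's level and differs in the basis set. The second shares its basis set with the first and differs in the functional. The third has a functional and a basis set of its own.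

For the first of the three, with B3LYP-D3(BJ)/def2-SVP as the reference, B3LYP-D3(BJ)/6-31G(d)//B3LYP-D3(BJ)/def2-SVP gives a barrier, counted from the reactant at its lowest located minimum, that is 1.3 kcal/mol higher, in electronic energy in the gas phase. For the second, with B3LYP-D3(BJ)/def2-SVP as the reference, M06-2X/6-31G(d)//B3LYP-D3(BJ)/def2-SVP gives a barrier, counted from the reactant at its lowest located minimum, that is 10.1 kcal/mol higher, in electronic energy in the gas phase. For the third, with B3LYP-D3(BJ)/def2-SVP as the reference, ωB97M-V/def2-TZVP//B3LYP-D3(BJ)/def2-SVP gives a barrier, counted from the reactant at its lowest located minimum, that is 9.9 kcal/mol higher, in electronic energy in the gas phase.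

The barriers themselves come in the same order. The step carries a barrier of 12.5 kcal/mol above the reactant at its lowest located minimum, in electronic energy at B3LYP-D3(BJ)/def2-SVP in the gas phase. The first of the three other levels gives a barrier of 13.8 kcal/mol above the reactant at its lowest located minimum, in electronic energy at B3LYP-D3(BJ)/6-31G(d)//B3LYP-D3(BJ)/def2-SVP in the gas phase. The second gives a barrier of 22.6 kcal/mol above the reactant at its lowest located minimum, in electronic energy at M06-2X/6-31G(d)//B3LYP-D3(BJ)/def2-SVP in the gas phase. The third gives a barrier of 22.4 kcal/mol above the reactant at its lowest located minimum, in electronic energy at ωB97M-V/def2-TZVP//B3LYP-D3(BJ)/def2-SVP in the gas phase.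

Where does the product lie relative to the reactant? The geometry's own level gives a reaction energy of -26.3 kcal/mol between the reactant and the product, each at its lowest located minimum, in electronic energy at B3LYP-D3(BJ)/def2-SVP in the gas phase. The first of the other levels gives a reaction energy of -23.8 kcal/mol between the reactant and the product, each at its lowest located minimum, in electronic energy at B3LYP-D3(BJ)/6-31G(d)//B3LYP-D3(BJ)/def2-SVP in the gas phase. The second gives a reaction energy of -21.3 kcal/mol between the reactant and the product, each at its lowest located minimum, in electronic energy at M06-2X/6-31G(d)//B3LYP-D3(BJ)/def2-SVP in the gas phase. The third gives a reaction energy of -19.1 kcal/mol between the reactant and the product, each at its lowest located minimum, in electronic energy at ωB97M-V/def2-TZVP//B3LYP-D3(BJ)/def2-SVP in the gas phase.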